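How high is the barrier of this step, `CC(C)[C:6]1=[CH:1][C:7](=O)[C@@H:4]1F>>CC(C)/[C:6]([CH:1]=[C:7]=O)=[CH:4]/F`?

Start with the reactant as drawn and see what stands on each ring atom. The ring has four atoms, all of them carbon. C7 is the carbonyl carbon, with its oxygen outside the ring. C4, bonded to C7, carries a fluorine and a hydrogen and is the stereocentre of the molecule. C6, the other ring neighbour of C4, carries the isopropyl group, and C1, which closes the ring back to C7, carries one hydrogen. The ring double bond lies between C6 and C1, so the fluorinated carbon has two single ring bonds, one to the carbonyl carbon and one to the carbon with the isopropyl group.

Now set the two ends of the arrow side by side. In the product the ring is gone: the atoms form an open chain with C4 and its fluorine at one end and the carbonyl oxygen at the other. So one ring bond has to go, and the drawing says which: C7-C4 breaks. No new bond forms in this step, and the remaining changes are changes of order. With C7 cut from C4, C4 has a valence to fill, and C6-C4 rises to a double bond. C6 then has to give up a bond, so C1-C6 drops to a single bond. That leaves C1 with a valence to fill, and C7-C1 rises to a double bond. C7 keeps its double bond to oxygen, so it ends up with two double bonds, the ketene unit at the end of the chain. The stereocentre at C4 is gone as well, and the double bond between C6 and C4 is drawn with the fluorine trans to the isopropyl group.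

That is what the drawing can tell; the height of the barrier has to come from the calculation.

Energies are electronic, at B3LYP-D3(BJ)/def2-SVP; the barrier is counted from the minimum at the reactant end of the path; each number in a solvent rests on single points at the gas-phase geometries and is set against the gas phase; 0.5 kcal/mol or less counts as about the same. For this ring opening, the calculation finds a barrier of 35.7 kcal/mol in the gas phase. With the conductor-like model, acetonitrile raises the barrier by 1.3 kcal/mol; toluene raises it by 0.7 kcal/mol. With SMD, acetonitrile raises the barrier by 1.9 kcal/mol; toluene raises it by 1.4 kcal/mol. For toluene SMD leaves the barrier 0.7 kcal/mol above the conductor-like model's, the larger of the two gaps between the models. The charges are IAO charges. The labelled atoms are C1, C4, C6 and C7, the four ring carbons as drawn: C7-C4 breaks, C7-C1 rises to a double bond, C6-C4 rises to a double bond, and C1-C6 drops to a single bond. The labelled atoms bear about as much charge, whatever its sign, at the transition state as at the reactant end of the path. Of every 100 steps computed alike whose labelled atoms bear about as much charge, signs aside, at the transition state, acetonitrile in the conductor-like model lowers the barrier in 51, leaves it about the same in 33 and raises it in 16: this step is one of the 16 with the higher barrier; in SMD acetonitrile raises this step's barrier.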